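The ring to watch in `CO[C:1]([O:2][CH2:5][C:3](Cl)=[CH2:6])=[S:8]>>CO[C:1](=[O:2])[S:8][CH2:6][C:3](Cl)=[CH2:5]` has six atoms, S8, C1, O2, C5, C3 and C6 in that order, and at the saddle point it is a chair. In the reactant, C1 is double-bonded to S8 and single-bonded to O2 and to the oxygen of a methoxy group. O2 carries the allyl chain through the methylene carbon C5. C5 is joined to C3, which bears a chlorine, and C3 is double-bonded to the terminal methylene carbon C6. In this one step, S8-C6 forms and puts the chain on sulfur, and O2-C5 breaks and frees O2 from the chain. C1-O2 rises to a double bond, which makes C1 a carbonyl carbon, and S8-C1 drops to a single bond. C5-C3 rises to a double bond, with C5 as the new terminal methylene on the chlorine-bearing C3, and C3-C6 drops to a single bond, with C6 as the methylene on sulfur.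

Of this reaction's class 33 reactions are computed by us and summarised on a card (the numbers of one class's reactions, counted together); each is, as drawn, a [3,3] rearrangement of an O-allylic thiono compound to the S-allylic thiolo compound, drawn as one step; all of them start from an O-allyl O-methyl thionocarbonate with a group on the middle carbon of the allyl part; where a reaction has more than one path, the card counts the one that passes through a chair-shaped saddle point. Electronic energies throughout, at ωB97M-V/def2-TZVP//B3LYP-D3(BJ)/def2-SVP in the gas phase; barriers are measured from the minimum at the reactant end of the path. Eight of ten barriers of the card lie between 27.4 kcal/mol and 32.7 kcal/mol; the median is 29.0 kcal/mol. Estimating each member by the median of all the others gives a mean absolute error of 1.6 kcal/mol, and 73% of the members come out within two kcal/mol. This reaction's own estimate, made without it, is 28.9 kcal/mol. This reaction's own calculation finds a barrier of 33.6 kcal/mol. This barrier lies over the upper end of the span in which eight of ten of the card's barriers lie. The estimate is 4.7 kcal/mol too low; this miss is larger than the card's mean error, 1.6 kcal/mol. At the saddle point, eight of ten of the card's reactions show S8-C6 at 2.55 Å to 2.64 Å; estimate 2.61 Å, calculation 2.54 Å; eight of ten of the card's reactions show O2-C5 at 1.88 Å to 1.95 Å; estimate 1.92 Å, calculation 1.88 Å.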